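`[BH3-:1][NH3+:5].C/[N:7]=[CH:3]/c1cccc(F)c1`

Two bonds have to be made, H5-N7 and H1-C3, and two have to be broken, H5-N5 and B1-H1, in the reaction `[BH3-:1][NH3+:5].C/[N:7]=[CH:3]/c1cccc(F)c1>>[BH2:1][NH2:5].C[NH:7][CH2:3]c1cccc(F)c1`. The step drawn here, read from left to right, is a transfer of two hydrogens from an amine borane to an imine. In the amine borane, B1 and N5 are bonded to each other, and each carries three hydrogens. Of those on N5, H5 is the one that leaves; of those on B1, it is H1. In the imine, C3 and N7 are joined by a double bond. C3 carries one hydrogen and the aryl group, and N7 carries the methyl group and no hydrogen. The aryl group is a six-membered carbon ring with one fluorine on it. Read across the arrow, H5 ends on N7 and H1 ends on C3, so each end of the double bond takes up one hydrogen. In the drawn products, C3 carries two hydrogens, N7 carries one, and C3-N7 drops to a single bond. B1 and N5 are still bonded there, each with two hydrogens left.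

Four bonds at two hydrogens leave several things open. How high is the barrier on the way across? Where along the path does the transition state lie? How many stages does the path have? Do the bonds change together or one after the other?

Two conventions apply to everything that comes next. Barriers are counted from the complex of the two partners; unless something else is named they are given in electronic energy, in the gas phase, at B3LYP-D3(BJ)/def2-SVP. The bond orders are of Wiberg's kind, in the IAO basis.

Over its full length, the path has a single stage. The transition state is the next place to look at. The transition state lies at 42% of the stretch of the path in which the bonds change. Four bonds are to be read at that place: H5-N5 and H5-N7 on H5, and B1-H1 and H1-C3 on H1. 42% into the stretch of the path in which the bonds change, the electronic energy at B3LYP-D3(BJ)/def2-SVP in the gas phase stands at 19.1 kcal/mol above the complex of the two partners; H5-N7 is 1.27 Å long (bond order 0.46), H1-C3 is 1.63 Å long (0.27), H5-N5 is 1.31 Å long (0.45), B1-H1 is 1.33 Å long (0.65). The calculation assigns this saddle point a barrier of 19.1 kcal/mol in electronic energy above the complex of the two partners at B3LYP-D3(BJ)/def2-SVP in the gas phase. Beside it stands a barrier of 23.1 kcal/mol in electronic energy above the complex of the two partners at ωB97M-V/def2-TZVP//B3LYP-D3(BJ)/def2-SVP in the gas phase. And its position, as measured by the bonds themselves? Judged by how far the bond changes have come, the transition state is early.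

Now the sequence of the changes, taken one hydrogen at a time. For H5, at the transition state, H5-N5 and H5-N7 are about equally far along. Along the path, H5-N5 reaches half of its change at 43% of the stretch of the path in which the bonds change, and H5-N7 reaches half of its change at 43% of that stretch. The two bonds on H1 are the next pair to read. B1-H1 reaches half of its change at 50% of that stretch, and H1-C3 reaches half of its change at 53% of that stretch.

Beyond the saddle point, the same four bonds are read once more toward the close of the stretch. What is left of H5-N5 and B1-H1 there, and what have H5-N7 and H1-C3 reached? 96% into the stretch of the path in which the bonds change, the electronic energy at B3LYP-D3(BJ)/def2-SVP in the gas phase stands at 9.5 kcal/mol below the complex of the two partners; H5-N7 is 1.02 Å long (bond order 0.87), H1-C3 is 1.12 Å long (0.85), H5-N5 is 1.99 Å long (0.04), B1-H1 is 1.95 Å long (0.06). At 96% of that stretch the path is not yet at its end: the energy there lies 8.9 kcal/mol above the minimum at the product end of the path. The step as a whole has a reaction energy of -18.4 kcal/mol in electronic energy between the minima at the two ends of the path at B3LYP-D3(BJ)/def2-SVP in the gas phase.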